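`C/[N:9]=[C:6](C(F)F)/[CH:3]=[CH:4]\[O:8][SiH:2](C)C>>C[N:9](/[C:6](C(F)F)=[CH:3]\[CH:4]=[O:8])[SiH:2](C)C`

`C/[N:9]=[C:6](CC#N)/[CH:3]=[CH:4]\[O:8][SiH:2](C)C>>C[N:9](/[C:6](CC#N)=[CH:3]\[CH:4]=[O:8])[SiH:2](C)C`

The two reactions drawn here belong to one class: read from left to right, each is a 1,5-shift of a silyl group from oxygen to nitrogen.

The difluoromethyl member and the cyanomethyl member share the same reacting framework. Each starting material is an open chain of five atoms, N9, C6, C3, C4 and O8: an imine at one end, with a methyl group on N9, and a silyl enol ether at the other. The silicon, Si2, sits on O8 and carries two methyl groups and one hydrogen. As drawn, the N9-Si2 bond forms and the O8-Si2 bond breaks, so the silyl group passes from oxygen to nitrogen with its methyl groups and hydrogen still in place. The double bonds shift along the chain: N9-C6 drops to a single bond, C6-C3 rises to a double bond, C3-C4 drops to a single bond and C4-O8 rises to a double bond.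

The one group that is changed sits on C6. The difluoromethyl member has a carbon there bearing two fluorines and one hydrogen; the cyanomethyl member has a methylene carbon there bearing a cyano group. C6 is bonded directly to N9, with C3 and C4 between it and O8. Each product is an aldehyde, with O8 as the carbonyl oxygen on C4, and N9 on C6 carries the methyl and silyl groups.

A barrier means, for both members, the height above the reactant at its lowest located minimum; two barriers that lie 1.0 kcal/mol or less apart count as too close to call; one set of geometries, from the gas phase, serves both media; every barrier below is an electronic energy at B3LYP-D3(BJ)/def2-SVP.

In the gas phase the barrier is 3.8 kcal/mol for the difluoromethyl member and 5.9 kcal/mol for the cyanomethyl member: the difluoromethyl member has the lower barrier, by 2.1 kcal/mol.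

For the difluoromethyl member the barrier in a conductor-like polarizable continuum model of acetonitrile is 2.7 kcal/mol, for the cyanomethyl member it is 4.8 kcal/mol, a gap of 2.1 kcal/mol with the difluoromethyl member as the lower.

With the change of medium the difluoromethyl member's barrier moves by -1.1 kcal/mol and the cyanomethyl member's by -1.1 kcal/mol; the gap, the cyanomethyl member's barrier less the difluoromethyl member's, stays at +2.1 kcal/mol: unchanged to the tenth.

For the 64 pairs counted in this class, which 57 reactions make up, 1.1 kcal/mol is the median size of a barrier's move and 1.6 kcal/mol that of a gap's; eight of ten gaps move by 2.4 kcal/mol or less; the order that is called in the gas phase, in 38 pairs, stands in the conductor-like model of acetonitrile in 30, is turned round in none and is too close to call in 8; the class's count takes in this pair too.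

Should a further pair of this class come up, take the gap in the gas phase as the estimate of the gap in the conductor-like model of acetonitrile, usually to within 2.4 kcal/mol; a barrier by itself moves by 1.1 kcal/mol in the median, no further than a gap (1.6 kcal/mol); the 2.4 kcal/mol comes from the spread of the gaps' moves and says nothing of the error of the continuum model.

Worked on this pair: a move of 0.0 kcal/mol, within the allowance of 2.4 kcal/mol; the pair's order holds: the difluoromethyl member has the lower barrier in the gas phase and in the conductor-like model of acetonitrile.

How often such an estimate holds was counted on some computed cases of the class; for further cases it may hold less often.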